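Let us start with what the drawing shows. One partner is `[N-:5]=[N+:7]=[O:3]`, three atoms in a row, with N5 at one end, O3 at the other and N7 between them. The other partner is `CC(=O)C1=CC(=O)[CH:2]=[CH:8]C1=O`, a six-membered carbon ring with two ring carbonyl groups and two ring double bonds. One of these double bonds carries an acetyl group; the other, C8-C2, carries only hydrogens. C2 sits next to the ring carbonyl on the side away from the acetyl group, and C8 sits next to the ring carbonyl that adjoins the acetyl-bearing carbon. So each reacting carbon has a carbonyl carbon as its neighbour.

Now the product, `CC(=O)C1=CC(=O)[C@H:2]2[N:5]=[N:7][O:3][C@H:8]2C1=O`. Two bonds form: O3-C8 is a new bond, and N5-C2 is a new bond. C8-C2 drops to a single bond, and so does N7-O3. N7 stays joined to both of its neighbours, and the acetyl-bearing double bond is left as drawn. At the saddle point the reacting atoms form a ring of five atoms: C2, C8, O3, N7 and N5.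

We located this saddle point, and the minima on both sides of it, at B3LYP-D3(BJ)/def2-SVP in the gas phase. Every other level we have is a single point on those structures. Two questions are open, then. How high is the climb to this saddle point? And how does the number differ when we change the level?

Before any energy goes on the board, our convention: barriers are counted from the separated molecules; unless something else is named they are given in electronic energy, in the gas phase, at B3LYP-D3(BJ)/def2-SVP.

We take the shifts before the barriers, and we keep the order of the names. We begin with the sibling of our own level: in electronic energy in the gas phase, the change from B3LYP-D3(BJ)/def2-SVP to B3LYP/6-31G(d)//B3LYP-D3(BJ)/def2-SVP raises the barrier, counted from the separated molecules, by 3.3 kcal/mol. Next in line on the board, in electronic energy in the gas phase, the change from B3LYP-D3(BJ)/def2-SVP to PBE0-D3(BJ)/def2-SVP//B3LYP-D3(BJ)/def2-SVP moves the barrier, counted from the separated molecules, by 0.5 kcal/mol, which counts as about the same. Then we turn to the two levels with the triple-zeta basis set. For one of them, in electronic energy in the gas phase, the change from B3LYP-D3(BJ)/def2-SVP to M06-2X/6-311+G(d,p)//B3LYP-D3(BJ)/def2-SVP raises the barrier, counted from the separated molecules, by 3.1 kcal/mol. For the other, in electronic energy in the gas phase, the change from B3LYP-D3(BJ)/def2-SVP to ωB97X-D/6-311+G(d,p)//B3LYP-D3(BJ)/def2-SVP raises the barrier, counted from the separated molecules, by 3.7 kcal/mol.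

Now the barriers themselves, in the same order. Our starting entry is a barrier of 26.1 kcal/mol in electronic energy above the separated molecules at B3LYP-D3(BJ)/def2-SVP in the gas phase. Beside it we write a barrier of 29.4 kcal/mol in electronic energy above the separated molecules at B3LYP/6-31G(d)//B3LYP-D3(BJ)/def2-SVP in the gas phase. The third entry is a barrier of 25.6 kcal/mol in electronic energy above the separated molecules at PBE0-D3(BJ)/def2-SVP//B3LYP-D3(BJ)/def2-SVP in the gas phase. After that comes a barrier of 29.3 kcal/mol in electronic energy above the separated molecules at M06-2X/6-311+G(d,p)//B3LYP-D3(BJ)/def2-SVP in the gas phase. The column closes with a barrier of 29.8 kcal/mol in electronic energy above the separated molecules at ωB97X-D/6-311+G(d,p)//B3LYP-D3(BJ)/def2-SVP in the gas phase.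

What about the energy of the ring-closed product against the two separate partners? Our own structures come with a reaction energy in electronic energy between the separate, relaxed molecules of the two sides at B3LYP-D3(BJ)/def2-SVP in the gas phase that comes to 4.8 kcal/mol. The second line shows a reaction energy in electronic energy between the separate, relaxed molecules of the two sides at B3LYP/6-31G(d)//B3LYP-D3(BJ)/def2-SVP in the gas phase that comes to 5.5 kcal/mol. Under it stands a reaction energy in electronic energy between the separate, relaxed molecules of the two sides at PBE0-D3(BJ)/def2-SVP//B3LYP-D3(BJ)/def2-SVP in the gas phase that comes to -0.2 kcal/mol. The fourth line has a reaction energy in electronic energy between the separate, relaxed molecules of the two sides at M06-2X/6-311+G(d,p)//B3LYP-D3(BJ)/def2-SVP in the gas phase that comes to -2.2 kcal/mol. At the bottom of the board we write a reaction energy in electronic energy between the separate, relaxed molecules of the two sides at ωB97X-D/6-311+G(d,p)//B3LYP-D3(BJ)/def2-SVP in the gas phase that comes to 0.4 kcal/mol.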